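`O=[S@@:8]1[CH2:4][C:7](c2cccc(F)c2)=[CH:6][CH2:9][O:1]1`

The bonds that have to be broken are C4-S8 and C9-O1, in the reaction `O=[S@@:8]1[CH2:4][C:7](c2cccc(F)c2)=[CH:6][CH2:9][O:1]1>>O=[S:8]=[O:1].Fc1cccc([C:7](=[CH2:4])[CH:6]=[CH2:9])c1`. As drawn, from left to right, this step is a retro-hetero-Diels-Alder loss of sulfur dioxide from a sultine to a diene. The reactant `O=[S@@:8]1[CH2:4][C:7](c2cccc(F)c2)=[CH:6][CH2:9][O:1]1` is a ring of six atoms, which runs S8, C4, C7, C6, C9, O1 and back to S8. S8 carries a second oxygen outside the ring, C7 carries the fluorophenyl group, and C7-C6 is the one double bond of the ring. C4 is the methylene group between S8 and C7; C9 is the methylene group between C6 and O1. With C4-S8 and C9-O1 broken, the ring comes apart into two molecules. The molecule that holds S8 and O1 is sulfur dioxide `O=[S:8]=[O:1]`, in which O1-S8 rises to a double bond as drawn. The four carbons C4, C7, C6 and C9 make up the diene `[CH2:9]=[CH:6][C:7](=[CH2:4])c1cccc(F)c1`: in the drawing, C4-C7 and C6-C9 rise to double bonds and C7-C6 drops to a single bond. The fluorophenyl group stays on C7 in the diene. As drawn, no new bond joins two atoms that were apart in the reactant.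

To follow the path, two conventions are needed. The bond orders are of Wiberg's kind, in the IAO basis. For the energies, unless something else is named, an energy here is an electronic energy at B3LYP-D3(BJ)/def2-SVP in the gas phase, and a barrier is counted from the minimum at the reactant end of the path. The path computed for this step runs through the exo saddle point, though the endo one is lower in energy. Where do C4-S8 and C9-O1 stand near the start of the stretch in which the bonds change, and where does the energy stand there? 1% into the stretch of the path in which the bonds change, the electronic energy at B3LYP-D3(BJ)/def2-SVP in the gas phase stands at 2.7 kcal/mol above the minimum at the reactant end of the path; C4-S8 is 1.99 Å long (bond order 0.75), C9-O1 is 1.47 Å long (0.89).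

Where on the path does the transition state lie? The transition state lies at 41% of the stretch of the path in which the bonds change. Judged by how far the bond changes have come at the transition state, 55% on average (under 40% early, over 60% late), the transition state is central; the per cent of the stretch says where it lies on the way, which is another measure. Along the path the bonds change in one stage. How high is the barrier? The calculation gives a barrier in electronic energy above the minimum at the reactant end of the path at B3LYP-D3(BJ)/def2-SVP in the gas phase that comes to 18.2 kcal/mol. Right beside it stands a barrier in electronic energy above the minimum at the reactant end of the path at ωB97M-V/def2-TZVP//B3LYP-D3(BJ)/def2-SVP in the gas phase that comes to 23.0 kcal/mol.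

How long are C4-S8 and C9-O1 beyond the transition state, and where does the energy stand there? 98% into the stretch of the path in which the bonds change, the electronic energy at B3LYP-D3(BJ)/def2-SVP in the gas phase stands at 9.5 kcal/mol above the minimum at the reactant end of the path; C4-S8 is 2.72 Å long (bond order 0.11), C9-O1 is 2.67 Å long (0.04). For the step as a whole, the computed value is a reaction energy in electronic energy between the minima at the two ends of the path at B3LYP-D3(BJ)/def2-SVP in the gas phase that comes to 7.6 kcal/mol.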